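Question: for the rearrangement `CC/[CH:5]=[CH:6]/[O:9][CH2:3]/[CH:2]=[CH:8]/C>>CC[C@@H:5]([C@@H:8](C)[CH:2]=[CH2:3])[CH:6]=[O:9]`, trace the bond changes along the computed path, locate the transition state, and give the barrier.

The reactant `CC/[CH:5]=[CH:6]/[O:9][CH2:3]/[CH:2]=[CH:8]/C` is an open chain with an ether oxygen, O9, in the middle. On one side O9 is bonded to C6, which is doubly bonded to C5; C5 carries an ethyl group. On the other side O9 is bonded to the methylene carbon C3, which is joined to C2; C2 is doubly bonded to C8, and C8 carries a methyl group. The chain C5, C6, O9, C3, C2, C8 thus holds six atoms, with a substituted alkene carbon at each end.

The product `CC[C@@H:5]([C@@H:8](C)[CH:2]=[CH2:3])[CH:6]=[O:9]` tells which bonds must change. C5-C8 forms, and it joins the carbon with the ethyl group to the carbon with the methyl group, so both become stereocentres. O9-C3 breaks. C6-O9 rises to a double bond, which gives the aldehyde group. C3-C2 rises to a double bond, which gives the terminal vinyl group. C5-C6 drops to a single bond, and C2-C8 drops to a single bond. At the transition state the reacting atoms form a ring of six atoms, in the boat shape.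

Three questions are open. Do the bond that forms and the bond that breaks change together or one after the other? Where on the path does the transition state lie? How high is the barrier?

Two conventions are needed for the walk along the path. On the energies, barriers are counted from the minimum at the reactant end of the path; unless something else is named they are given in electronic energy, in the gas phase, at B3LYP-D3(BJ)/def2-SVP. On the bonds, by bond order is meant the Wiberg bond order in the IAO basis, by charge the IAO charge.

Start on the reactant side of the summit and look at the two ends of the chain, C5 and C8, and at the link between the oxygen and its methylene carbon. In the calculation, 23% into the stretch of the path in which the bonds change, the electronic energy at B3LYP-D3(BJ)/def2-SVP in the gas phase stands at 26.0 kcal/mol above the minimum at the reactant end of the path; C5-C8 is 2.63 Å long (bond order 0.11), O9-C3 is 1.80 Å long (0.60).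

The question of sequence can be put now. Over the whole course, along the path O9-C3 changes before C5-C8. Is there a pause between the two events? The computed profile has its own word on that: along the path the bonds change in one stage.

Next comes the place of the summit. Going on from the point just described, the transition state lies at 41% of the stretch of the path in which the bonds change. How do the two bonds compare there? In the optimised saddle point, at the transition state, C5-C8 is less advanced than O9-C3.

The height of the summit is the third question. The path itself has a 29.6 kcal/mol barrier in electronic energy above the minimum at the reactant end of the path at B3LYP-D3(BJ)/def2-SVP in the gas phase. A single-point energy on the same geometries yields a 36.5 kcal/mol barrier in electronic energy above the minimum at the reactant end of the path at ωB97M-V/def2-TZVP//B3LYP-D3(BJ)/def2-SVP in the gas phase.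

What remains is the product side. The things to look at there are the distance between the two new stereocentres and the gap between O9 and the carbon it has left. Close to the end, 98% into the stretch of the path in which the bonds change, the electronic energy at B3LYP-D3(BJ)/def2-SVP in the gas phase stands at 7.2 kcal/mol above the minimum at the reactant end of the path; C5-C8 is 1.76 Å long (bond order 0.86), O9-C3 is 2.56 Å long (0.02).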